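The ethyl member: `CC[C:1]#[N+:8][CH2-:4].C[CH:5]=[O:6]>>CC[C:1]1=[N:8][CH2:4][O:6][C@H:5]1C`. The hydrogen member: `[CH:1]#[N+:8][CH2-:4].C[CH:5]=[O:6]>>C[C@H:5]1[CH:1]=[N:8][CH2:4][O:6]1`. One class holds both reactions shown: taken from left to right as drawn, either one is a 1,3-dipolar cycloaddition of a nitrile ylide to a carbonyl group.

One change between the two: C1 carries an ethyl group in the ethyl member and a hydrogen atom in the hydrogen member. Left-hand side of each reaction: two separate molecules, a nitrile ylide with a formal plus charge on N8 and a formal minus charge on C4, and acetaldehyde with its C5-O6 double bond. Right-hand side: one neutral molecule with a five-membered ring. Reading round it gives C1, N8, C4, O6, C5. New on the right in both reactions: C1-C5 and C4-O6. Gone: no pair of bonded atoms comes apart. C5-O6 drops to a single bond, and the carbon-nitrogen triple bond is drawn as a double bond in the ring. Note for later: the changed group sits directly on C1, an atom whose bonds change, on both sides: on the ylide carbon at left, on the ring carbon double-bonded to N8 at right.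

What is compared throughout is the electronic reaction energy at B3LYP-D3(BJ)/def2-SVP; the structures of reactants and products were optimised once, in the gas phase, and both media use them; lower means more negative or less positive, and a lower member is named only where the two differ by more than 1.0 kcal/mol; either member's reaction energy is a difference between the separate, relaxed molecules of the two sides: right-hand side less left-hand side. In the gas phase the reaction energy of the ethyl member is -56.8 kcal/mol and that of the hydrogen member -54.5 kcal/mol, so that the ethyl member lies 2.3 kcal/mol lower. For the reaction energy in a conductor-like polarizable continuum model of toluene the calculation returns -55.6 kcal/mol for the ethyl member and -53.3 kcal/mol for the hydrogen member: the ethyl member is lower in reaction energy by 2.3 kcal/mol. Subtracting the ethyl member's reaction energy from the hydrogen member's gives the energy of a formal exchange: the hydrogen member's reaction forwards, the ethyl member's backwards. The shifts from the gas phase to the conductor-like model of toluene are +1.2 kcal/mol (the ethyl member) and +1.2 kcal/mol (the hydrogen member): the difference stays at +2.3 kcal/mol, the same to the tenth. For this class the count runs over 35 pairs, which draw on 33 reactions: the median sizes are 1.2 kcal/mol for the shift of a reaction energy and 0.1 kcal/mol for the change of a difference; in eight pairs out of ten the change stays at 0.3 kcal/mol or less; 25 pairs can be ranked in the gas phase, and in the conductor-like model of toluene the ranking is unchanged in 23, reversed in none and lost, as too close, in 2; that count includes this pair. If a further pair from the class is to be judged, take the difference as it stands in the gas phase and use that value in the conductor-like model of toluene: eight pairs out of ten stay within 0.3 kcal/mol; the ranking is kept in 23 of 25 ranked pairs; the 0.1 kcal/mol of a difference compares with 1.2 kcal/mol for a reaction energy on its own: at least double; the 0.3 kcal/mol reflects how the differences scatter, not how accurate the continuum model is. In this pair the difference is the same to the tenth at both settings, within the rule's 0.3 kcal/mol; in the gas phase as in the conductor-like model of toluene, the lower reaction energy belongs to the ethyl member.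

How often such an estimate holds was counted on some computed cases of the class; for further cases it may hold less often.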